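`Clc1cc[nH:1]c(=[S:9])c1.[OH2:4]`

The reactant end of the path holds two partners. One is a six-membered ring that carries a chlorine atom, with the ring nitrogen N1 bearing the hydrogen H1 and the ring carbon next to N1 joined to the sulfur S9 by a double bond. The other is a single water molecule, whose oxygen O4 bears H4 and one further hydrogen. The reaction as drawn is `Clc1cc[nH:1]c(=[S:9])c1.[OH2:4]>>Clc1cc[n:1]c([SH:9])c1.[OH2:4]`. As drawn, from left to right, this step is a tautomerisation by a 1,3-proton shift over one relay molecule.

Four bonds change between the two sides. H1-N1 breaks and H1-O4 forms, so H1 leaves the ring nitrogen for the water oxygen. O4-H4 breaks and S9-H4 forms, so H4 leaves that oxygen for the sulfur. On the product side S9 holds the former H4 and a single bond to the ring carbon, N1 is a bare ring nitrogen, and the relay molecule is water once more, now holding H1 in the place of H4.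

The level is B3LYP-D3(BJ)/ma-def2-SVP (with p functions on hydrogen) in a conductor-like polarizable continuum model of water, the energies are given in electronic energy and a barrier is counted from the complex of the two partners, unless something else is named; the geometries were optimised in that medium too. By bond order is meant the Wiberg bond order in the IAO basis, by charge the IAO charge. Four distances and four bond orders describe each point of the path: those of H1 with N1 and O4, and those of H4 with O4 and S9. Where do H1 and H4 stand at the start of the climb? The point at 6% of the stretch of the path in which the bonds change has an electronic energy at B3LYP-D3(BJ)/ma-def2-SVP (with p functions on hydrogen) in a conductor-like polarizable continuum model of water of 1.8 kcal/mol above the complex of the two partners, with 1.67 Å for H1-O4 (bond order 0.13), 2.08 Å for S9-H4 (0.16), 1.04 Å for H1-N1 (0.75), 0.99 Å for O4-H4 (0.73).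

Do the bonds change together or one after the other? Along the path H1-O4 and H1-N1 change together. H1 is the atom that these two bonds share. H1-N1 is half changed at 39% of the stretch of the path in which the bonds change, and H1-O4 is half changed at 39% of that stretch. H4 is the atom shared by the other two bonds. O4-H4 is half changed at 51% of that stretch, and S9-H4 is half changed at 51% of that stretch. The path has a single stage.

Where on that stretch does the transition state lie? The transition state lies at 50% of the stretch of the path in which the bonds change.

How high is it? The climb to it comes out as a 17.5 kcal/mol barrier in electronic energy above the complex of the two partners at B3LYP-D3(BJ)/ma-def2-SVP (with p functions on hydrogen) in a conductor-like polarizable continuum model of water. Beside it stands an 18.3 kcal/mol barrier in electronic energy above the complex of the two partners at ωB97M-V/def2-TZVP//B3LYP-D3(BJ)/ma-def2-SVP (with p functions on hydrogen) in a conductor-like polarizable continuum model of water.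

How far have the bond changes come there? Judged by how far the bond changes have come at the transition state, 62% on average (under 40% early, over 60% late), the transition state is late; the per cent of the stretch says where it lies on the way, which is another measure.

Which of the bonds around H1 and H4 have come further? H1-N1 is further along than S9-H4 at the transition state, and H1-O4 is further along than O4-H4 at the transition state.

For H1 and H4 at the transition state, the point at 50% of the stretch of the path in which the bonds change has an electronic energy at B3LYP-D3(BJ)/ma-def2-SVP (with p functions on hydrogen) in a conductor-like polarizable continuum model of water of 17.5 kcal/mol above the complex of the two partners, with 1.06 Å for H1-O4 (bond order 0.59), 1.66 Å for S9-H4 (0.50), 1.53 Å for H1-N1 (0.28), 1.22 Å for O4-H4 (0.43). The path goes on beyond the point at 50% of that stretch: the energy there is still 7.7 kcal/mol above the minimum at the product end of the path. The step as drawn has a reaction energy that comes to 9.8 kcal/mol in electronic energy between the minima at the two ends of the path at B3LYP-D3(BJ)/ma-def2-SVP (with p functions on hydrogen) in a conductor-like polarizable continuum model of water.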